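`CC(C)/[CH:2]=[S+:5]/[O-:6].C[CH:9]=[CH2:7]`

Read the two drawings from the reacting atoms outward. Both reactions use the same partner, `CC(C)/[CH:2]=[S+:5]/[O-:6]`, in which C2 carries an isopropyl group and a hydrogen and is doubly bonded to S5, with O6 on S5. The other partner is an alkene with a bare methylene end, C7, and a substituted end, C9. In `[CH2:7]=[CH:9]C` the group on C9 is a methyl group; in `[CH2:7]=[CH:9]C(=O)C(F)(F)F` it is a trifluoroacetyl group. That is the one change, and it stands directly on an atom that gains a bond. Two bonds form, C2-C9 and O6-C7, and the products, `CC(C)[C@H:2]1[S:5][O:6][CH2:7][C@@H:9]1C` and `CC(C)[C@H:2]1[S:5][O:6][CH2:7][C@@H:9]1C(=O)C(F)(F)F`, each carry a five-membered ring of C2, S5, O6, C7 and C9.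

The forecaster reasoned that the trifluoromethyl group would make the carbonyl strongly withdrawing and would pull down the empty orbital of the alkene. Propene should offer no such pull. The forecaster expected O6 to attack C7 as the electrophilic end of the acylated alkene. It concluded that the trifluoroacetyl member would have the lower barrier, and it guessed a definite size for the gap.

Unless something else is named, an energy here is an electronic energy at ωB97M-V/def2-TZVP on geometries from B3LYP-D3(BJ)/def2-SVP in the gas phase, and a barrier is counted from the separated molecules. The blind forecast that the trifluoroacetyl member would have the lower barrier holds: the barrier in electronic energy above the separated molecules at ωB97M-V/def2-TZVP//B3LYP-D3(BJ)/def2-SVP in the gas phase for the methyl member, 22.5 kcal/mol, is higher than that for the trifluoroacetyl member, 14.5 kcal/mol. On the size of the gap, the blind forecast of 8.0 kcal/mol for the gap by which the trifluoroacetyl member would lie below the other, both barriers taken in electronic energy above the separated molecules at ωB97M-V/def2-TZVP//B3LYP-D3(BJ)/def2-SVP in the gas phase, came out exactly right, which counts as a hit. Stated as the effect of the group on C9, the barrier in electronic energy above the separated molecules at ωB97M-V/def2-TZVP//B3LYP-D3(BJ)/def2-SVP in the gas phase of the trifluoroacetyl member lies 8.0 kcal/mol below that of the methyl member. The barrier in electronic energy above the separated molecules at B3LYP-D3(BJ)/def2-SVP in the gas phase for the methyl member, 11.6 kcal/mol, is higher than that for the trifluoroacetyl member, 1.4 kcal/mol.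

Now the transition states, each with its reacting atoms in a ring of five atoms, exo in both members and s-trans in the trifluoroacetyl member. The bond orders are of Wiberg's kind, in the IAO basis, at B3LYP-D3(BJ)/def2-SVP. The group stands on C9. The bond to ask about next is C2-C9. C2-C9 at the transition state of the methyl member, 2.23 Å, is shorter than that bond at the transition state of the trifluoroacetyl member, 2.45 Å. In bond order, the share of its change in bond order that C2-C9 has made at the transition state of the trifluoroacetyl member, 26%, is smaller than that at the transition state of the methyl member, 38%.

The other new bond is O6-C7, at the methylene end. O6-C7 at the transition state of the trifluoroacetyl member, 1.87 Å, is shorter than that bond at the transition state of the methyl member, 2.15 Å. For its bond order, the share of its change in bond order that O6-C7 has made at the transition state of the trifluoroacetyl member, 49%, is larger than that at the transition state of the methyl member, 35%. Each member can also be read on its own: at the transition state of the methyl member, C2-C9 and O6-C7 are about equally far along, while at the transition state of the trifluoroacetyl member, C2-C9 is less advanced than O6-C7. The transition state is early in both members. For where the step ends, the reaction energy in electronic energy between the separate, relaxed molecules of the two sides at ωB97M-V/def2-TZVP//B3LYP-D3(BJ)/def2-SVP in the gas phase for the methyl member, -35.3 kcal/mol, and that for the trifluoroacetyl member, -34.3 kcal/mol, are about the same.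

Which distance at the transition state goes with the barrier in this pair?

In this pair the lower barrier in electronic energy above the separated molecules at ωB97M-V/def2-TZVP//B3LYP-D3(BJ)/def2-SVP in the gas phase goes with the shorter O6-C7 distance at the transition state.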